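Two bonds have to be made in `CC(=O)[CH:6]=[N+:7]=[N-:2].C[C:9](Oc1ccccc1)=[CH2:5]>>CC(=O)[C@H:6]1[N:7]=[N:2][CH2:5][C@:9]1(C)Oc1ccccc1`: C6-C9 and N2-C5. C6-N7 drops to a single bond, and C9-C5 drops to a single bond. The drawn structures show no bond that breaks altogether. The diazo compound `CC(=O)[CH:6]=[N+:7]=[N-:2]` carries one hydrogen and the acetyl group on C6; N7 is the central nitrogen, with a formal positive charge, and N2 is the terminal nitrogen, with a formal negative charge. In the alkene `[CH2:5]=[C:9](C)Oc1ccccc1`, C9 carries a methyl group and a phenoxy group, and C5 is a methylene end. C6 is joined to C9 and N2 is joined to C5, so a ring closes. The product `CC(=O)[C@H:6]1[N:7]=[N:2][CH2:5][C@:9]1(C)Oc1ccccc1` holds a five-membered ring of C6, N7, N2, C5 and C9, with a double bond between N7 and N2, the acetyl group on C6, and the methyl and phenoxy groups both on C9.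

The step drawn here, read from left to right, is a 1,3-dipolar cycloaddition of a diazo compound to an alkene.

In the optimised transition state the reacting atoms form a ring of five atoms, and the carbonyl group on C6 is s-trans, its oxygen on the side of its bond to C6 away from the double bond C6-N7.

The path can now be followed from the reactant end, and its energies need a convention. Unless something else is named, barriers are counted from the complex of the two partners and given in electronic energy, in the gas phase, at B3LYP-D3(BJ)/def2-SVP. Charges are IAO charges and bond orders are Wiberg bond orders in the IAO basis.

The atom pairs to watch are C6 with C9 and N2 with C5. At 4% of the stretch of the path in which the bonds change, the electronic energy at B3LYP-D3(BJ)/def2-SVP in the gas phase is 14.3 kcal/mol above the complex of the two partners, with C6-C9 at 2.63 Å (bond order 0.06), N2-C5 at 2.50 Å (0.06).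

Where does the transition state lie? The transition state is reached at 44% of the stretch of the path in which the bonds change. Judged by how far the bond changes have come at the transition state, 39% on average (under 40% early, over 60% late), the transition state is early; the per cent of the stretch says where it lies on the way, which is another measure. The climb to this saddle point comes out as a 26.0 kcal/mol barrier above the complex of the two partners, in electronic energy at B3LYP-D3(BJ)/def2-SVP in the gas phase, beside a 28.8 kcal/mol barrier above the complex of the two partners, in electronic energy at ωB97M-V/def2-TZVP//B3LYP-D3(BJ)/def2-SVP in the gas phase.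

Do N2-C5 and C6-C9 change together, or one after the other? Along the path N2-C5 and C6-C9 change together. In the calculation, the path runs in one stage. And how do the two new bonds stand at the saddle point itself? At the transition state, N2-C5 and C6-C9 are about equally far along.

The same atom pairs, C6 with C9 and N2 with C5, are next in view. At 51% of the stretch of the path in which the bonds change, the electronic energy at B3LYP-D3(BJ)/def2-SVP in the gas phase is 25.3 kcal/mol above the complex of the two partners, with C6-C9 at 2.15 Å (bond order 0.45), N2-C5 at 2.05 Å (0.50).

At 51% of that stretch the path is not yet at its end: the energy there lies 37.2 kcal/mol above the minimum at the product end of the path. The step as a whole comes to a reaction energy of -11.9 kcal/mol between the minima at the two ends of the path, in electronic energy at B3LYP-D3(BJ)/def2-SVP in the gas phase. B3LYP-D3(BJ)/def2-SVP puts this step's reaction energy too high: on the same geometries ωB97M-V/def2-TZVP gives -20.0 kcal/mol.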